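The bonds that form and break appear in this palladium complex of methyl acrylate: `[Pd:1]<-1([Br:3])(<-[CH:5](=[CH2:6]1)C(=O)OC)(<-[P:2](C1CCCCC1)(C1CCCCC1)C1CCCCC1)[c:4]1cc(Cn2c3c(nc2CC)c(cc(n3)C)C)cc(c1O)Br>>[Pd:1]<-1([C@H:5]([CH2:6][c:4]21c(O)c(cc(Cn1c(CC)nc3c(cc(nc31)C)C)c2)Br)C(OC)=O)(<-[P:2](C1CCCCC1)(C1CCCCC1)C1CCCCC1)[Br:3]`. As drawn, C4-C6 forms, Pd1-C6 breaks and Pd1-C4 loosens. The step is the shift of an aryl carbon from palladium to a bound alkene. The aryl ring is bonded to Pd1 through C4 and bears a hydroxy group on the neighbouring ring carbon, a bromine atom next to that group and a methylene link to a fused nitrogen heterocycle, while the alkene C5-C6 carries the ester on C5. At the start Pd1 holds tricyclohexylphosphine and bromide. Both geometries and energies were obtained with a neural network potential, OrbMol v2. At the start C4 stands across Pd1 from Br3, at the end C5 from P2, and no rearranged form was calculated. Only this one step of the cycle was calculated. At the start the alkene already lies in the plane of the other ligands, and the cost of turning it from an upright form is not counted. At the end C4 still fills a site on Pd1, and the drawing gives this looser hold as an arrow.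

The forecaster saw the structures, the type of step, the method and a remark on the start, but no number. The forecaster took the metal as square planar, with the alkene beside the aryl group and opposite the phosphine, ready for a shift of C4 onto the unsubstituted terminus C6 while palladium stayed on C5, the carbon that carries the ester. The forecaster reasoned that this orientation placed the new metal-carbon bond on the carbon stabilised by the carbonyl group and kept the aryl group away from the ester. The acrylate was judged a good acceptor, and back-donation was mistakenly credited with making C6 electrophilic (the ester's pull and the alkene's donation to palladium do that), so the electron-rich, hydroxy-bearing aryl group seemed ready to migrate easily. Against this, the forecaster judged that the neutral complex lacked the electrophilic push of a cationic one, that the phosphine only moderately weakened the hold on the alkene, and that the bromide, a weak director, held C4 firmly at some energetic cost. The large phosphine was thought to help by crowding the plane, a weak hydrogen bond from the hydroxy group was taken to stabilise both ends alike, and the remote heterocycle was counted a spectator. A carbon-carbon sigma bond replaced the alkene pi bond, the forecaster reasoned, although the product began with a vacant site on the metal, partly compensated by arene or carbonyl contact. The saddle point was pictured as fairly early to central, with the aryl group staying bridged to the metal.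

The reacting carbons come first. C4-C6 is 2.71 Å in the reactant form, 1.98 Å at the transition state and 1.52 Å in the product form. For C4-C6 at the transition state the guess came to 2.05 Å, 0.07 Å too long. The metal-carbon distances follow. Pd1-C4 passes from 2.02 Å in the reactant form to 2.11 Å at the transition state. The guess for Pd1-C4 in the transition structure, 2.06 Å, ended up 0.05 Å too short. Pd1-C6 moves from 2.41 Å in the reactant form to 2.37 Å in the transition structure and to 2.64 Å in the product form. Pd1-C5 runs from 2.14 Å at the saddle point to 2.06 Å in the product form. The alkene carbons and the ligands complete the geometry. C5-C6 is 1.35 Å in the reactant form, 1.42 Å at the saddle and 1.51 Å in the product form. Pd1-P2 goes from 2.29 Å through 2.34 Å at the transition state to 2.42 Å. Pd1-Br3 is 2.54 Å in the reactant form, 2.49 Å at the transition state and 2.45 Å in the product form. OrbMol v2 imitates ωB97M-V/def2-TZVPD, and a small network trained at that level on similar steps corrected the electronic energies. In the reactant form the angle C4-Pd1-C5 is 107°, at the saddle point 87°. Gas-phase electronic energy is meant, counted from the first minimum. The reaction path crosses a 12.2 kcal/mol barrier. The path was traced from one starting conformer. For the barrier the guess stood at 14.0 kcal/mol, 1.8 kcal/mol too high. The second minimum sits 8.8 kcal/mol below the first. The guess of -14.0 kcal/mol for end minus start came out 5.2 kcal/mol too low.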